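`[H]/[N:5]=[C:2](/NN)[CH:9](N)[CH:4](C)[NH2:7]`

C2 carries a hydrazino group and a double bond to N5, and N5 bears one hydrogen. The neighbouring carbon C9 carries an amino group. Next to C9 stands C4, with a methyl group and the amino nitrogen N7, which bears H7. The step as drawn is `[H]/[N:5]=[C:2](/NN)[CH:9](N)[CH:4](C)[NH2:7]>>NN/[C:2]([NH2:5])=[CH:9]/N.[H]/[N:7]=[CH:4]/C`.

N5-H7 forms, while N7-H7 and C9-C4 break. C4-N7 and C9-C2 each rise to a double bond, and C2-N5 drops to a single bond. The atoms N5, C2, C9, C4, N7 and H7 form a ring of six atoms at the transition state. The two products are `N/[CH:9]=[C:2](\[NH2:5])NN`, which keeps C2 and C9, and `[H]/[N:7]=[CH:4]/C`, which keeps C4 and N7.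

From these structures the forecaster reasoned that the amino group on C9 and the hydrazino group on C2 would stabilise the new double bond between C2 and C9. It reasoned that the methyl group on C4 would stabilise the double bond forming between C4 and N7. The forecaster judged that a thermal break of a carbon-carbon single bond and the alignment of six atoms would still weigh on the barrier.

The forecaster expected the hydrogen shift to run ahead of the cleavage of C9-C4, since proton transfer between nitrogen atoms would be cheap. C9-C4 was thought to stay intact until the new double bond had developed. The transition state should lie near the middle of the path, and the whole change should run as one stage.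

Now the calculation. Energies are given in electronic energy at B3LYP-D3(BJ)/def2-SVP in the gas phase, unless something else is named, and a barrier is counted from the minimum at the reactant end of the path. Bond orders are Wiberg bond orders in the IAO basis and charges are IAO charges.

In the calculation, the bonds to look at are N5-H7, N7-H7 and C9-C4: at 4% of the stretch of the path in which the bonds change the electronic energy at B3LYP-D3(BJ)/def2-SVP in the gas phase is 10.9 kcal/mol above the minimum at the reactant end of the path, with N5-H7 at 2.01 Å (bond order 0.04), N7-H7 at 1.02 Å (0.87), C9-C4 at 1.72 Å (0.86).

Attention stays on H7 and on C9-C4: at 51% of that stretch the energy is 39.9 kcal/mol, with N5-H7 at 1.47 Å (bond order 0.26), N7-H7 at 1.16 Å (0.65), C9-C4 at 2.16 Å (0.51). At 51% of that stretch the path is not yet at its end: the energy there lies 17.2 kcal/mol above the minimum at the product end of the path. The calculation gives a reaction energy of 22.7 kcal/mol in electronic energy between the minima at the two ends of the path at B3LYP-D3(BJ)/def2-SVP in the gas phase.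

Where does the transition state lie? The transition state lies at 59% of the stretch of the path in which the bonds change. The blind forecast that the transition state would be central holds: judged by how far the bond changes have come, the transition state is central.

How high is it? The climb comes out as a 44.9 kcal/mol barrier in electronic energy above the minimum at the reactant end of the path at B3LYP-D3(BJ)/def2-SVP in the gas phase. Beside it stands a 53.0 kcal/mol barrier in electronic energy above the minimum at the reactant end of the path at ωB97M-V/def2-TZVP//B3LYP-D3(BJ)/def2-SVP in the gas phase. For the height of the barrier, the blind forecast of 38.0 kcal/mol for the barrier in electronic energy above the minimum at the reactant end of the path at B3LYP-D3(BJ)/def2-SVP in the gas phase was 6.9 kcal/mol too low.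

Do N7-H7 and N5-H7 change one after the other or as one? Along the path N7-H7 and N5-H7 change together. On the sequence of bond changes, the blind forecast that N5-H7 would change before C9-C4 along the path has the numbers leaning against it: they put C9-C4 ahead, though not by enough on every measure for a firm call.

How many stages does the path have? The forecast that the path would run in one stage holds: the path has a single stage.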